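Bonds to sort out in `c1([c:5]c(OC[CH:7]=[CH2:3])c(/C=C2/C(=O)NC(=O)S2)cc1)OC>>c12c(ccc(OC)[c:5]2[C@H:7]([CH2:3])CO1)/C=C1\SC(=O)NC1=O`: C7-C5 forms, no bond breaks, and C3-C7 falls to a single bond. The drawing shows a closure of a five-membered ring by an aryl radical onto an allyl group.

What sits around the reacting atoms? C5 is the aryl radical carbon, flanked by the ring carbon with the methoxy group and the ring carbon with the allyl oxygen. C7 is the inner alkene carbon, joined through a methylene to that oxygen, and C3 is the terminal alkene carbon. The next ring position along from the oxygen-bearing carbon carries the alkene link to the ring with sulfur and nitrogen. In the product, C3 is a methylene radical carbon attached to C7, outside the new ring.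

Open questions: how close do C7 and C5 come at the saddle point, and how much has the alkene bond stretched there? How high is the barrier, and where does the step land?

The forming bond spans a C7-C5 distance of 2.36 Å at the transition state, next to a C3-C7 distance of 1.34 Å in the transition structure. The left side of the arrow has C3-C7 at 1.32 Å at the reactant end of the path. The right side has a C7-C5 length of 1.52 Å at the path's product end and a C3-C7 distance of 1.49 Å at the product end.

Now the energies, and their setting: the scale is gas-phase free energy (298 K, 1 atm, Grimme's treatment of low modes), from the minimum on the reactant side. Energies and structures were computed with a neural network potential named OrbMol v2. The calculation gives this closure a barrier of 3.5 kcal/mol. As for where the step lands, the two sides differ by a -34.9 kcal/mol reaction energy, from start to end of the path. The path was followed from one starting conformer. The potential was fitted to ωB97M-V with def2-TZVPD.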